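Reading the drawing, `C[C:8](=[O:3])[SiH2:6]c1ccc(Cl)cc1>>C[C:8][O:3][SiH2:6]c1ccc(Cl)cc1`: the acyl carbon C8 carries a methyl group, a double bond to O3 and a single bond to Si6.

The step drawn here, read from left to right, is a 1,2-shift of silicon from carbon to oxygen in an acylsilane.

The reactant is an acetyl group on a silane: Si6 holds two hydrogens and a benzene ring, and that ring has a chlorine para to the silicon. O3 has no partner besides C8, and the molecule carries no formal charges. Across the step, Si6-O3 forms and Si6-C8 breaks, and C8-O3 drops to a single bond. The product is a siloxycarbene, also drawn with no formal charges: C8 has just two bonds, one to the methyl carbon and one to O3, and it bears no hydrogen. O3 sits between C8 and Si6 with two single bonds, like an ether oxygen. Si6 in the product has four partners: O3, the two hydrogens and the ring carbon.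

Barriers are told in electronic energy, at B3LYP-D3(BJ)/def2-SVP; as its zero a barrier has the reactant at its lowest located minimum; a solvent model enters by single points alone, on the geometries optimised in the gas phase. The barrier of this step is 34.8 kcal/mol in the gas phase, 35.8 kcal/mol in a conductor-like polarizable continuum model of acetonitrile, a shift of +1.0 kcal/mol with the change of medium. Across the 105 steps counted in this class, the same change of medium shifts the barrier by +1.0 kcal/mol in the median, and by +0.2 kcal/mol to +1.7 kcal/mol in eight of ten; this step belongs to those counted and lies within that span. Where a further step of this class comes in, the estimate of the barrier in the conductor-like model of acetonitrile is the value in the gas phase plus 1.0 kcal/mol; the margin that goes with the estimate is 0.8 kcal/mol (so far does the span reach from its median); no error of a continuum model is in that margin, only the spread of the shift; with 0.8 kcal/mol of margin on 1.0 kcal/mol, eight cases of ten share the sign of the shift, while its size runs from +0.2 kcal/mol to +1.7 kcal/mol. For the step at hand, 34.8 kcal/mol plus 1.0 kcal/mol gives 35.8 kcal/mol, the very value computed in the conductor-like model of acetonitrile, to the tenth; had nothing been added, 1.0 kcal/mol would lie between the two. B3LYP-D3(BJ)/def2-SVP puts this step's gas-phase barrier too high: on the same geometries ωB97M-V/def2-TZVP gives 27.1 kcal/mol.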